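As drawn, `O=[C:8]1[CH2:3][C:1](c2ncco2)=[C:7](C(F)(F)F)[CH2:2][O:5]1>>O=[C:8]=[O:5].FC(F)(F)[C:7]([C:1](c1ncco1)=[CH2:3])=[CH2:2]` has an oxazole ring on C1 and a trifluoromethyl group on C7, the two carbons of the one carbon-carbon double bond in the reactant's six-membered ring. As drawn, from left to right, this step is a retro-hetero-Diels-Alder loss of carbon dioxide from a 3,6-dihydro-2-pyranone to a diene.

That six-membered ring holds five carbons and one oxygen, and its atoms run C8, C3, C1, C7, C2, O5 and back to C8. C8 is the carbonyl carbon of a cyclic ester: it bears the unlabelled carbonyl oxygen and is bonded to the ring oxygen O5 and to the methylene carbon C3. C3 links C8 to C1, and the other methylene carbon, C2, links C7 to O5. C3 and C2 each carry two hydrogens, C1 and C7 carry none, and no bond to hydrogen stands among those that change. The oxazole ring is attached to C1 through its carbon between nitrogen and oxygen, and it carries no further substituent. The trifluoromethyl group is attached to C7 through its carbon. Neither group has an atom among the labelled reacting atoms.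

Two bonds of the ring break: C3-C8 breaks and C2-O5 breaks. The ring is thereby divided into two fragments, one of two atoms, O5 and C8, and one of four carbons, C3, C1, C7 and C2. In the smaller fragment, O5-C8 rises to a double bond, and C8 now bears two doubly bonded oxygens as carbon dioxide. In the four-carbon fragment, C3-C1 rises to a double bond, C7-C2 rises to a double bond, and C1-C7 drops to a single bond. C3 and C2 are now the methylene ends of an open-chain diene, whose inner carbons C1 and C7 keep the oxazole ring and the trifluoromethyl group.

Counted from the reactant at its lowest located minimum; in this class one molecule passes through the saddle point; all at B3LYP-D3(BJ)/def2-SVP, geometries and harmonic frequencies too, as an ideal gas at 298.15 K and 1 atm. A Gibbs free energy of activation adds to the electronic barrier the changes in zero-point energy, thermal enthalpy and, times minus the temperature, entropy. This reaction's barrier: 40.9 kcal/mol in electronic energy, 38.6 kcal/mol in free energy; the correction is -2.3 kcal/mol. 491 reactions of the class are counted: their median correction is -2.2 kcal/mol, and four of five run from -2.9 kcal/mol to -1.4 kcal/mol; here it lies inside that range. A margin of 0.8 kcal/mol around the electronic barrier less 2.2 kcal/mol took in at least four in five of these reactions: keep it for a further reaction. For this reaction the median correction gives 38.7 kcal/mol, the computed barrier 38.6 kcal/mol: a gap of 0.1 kcal/mol, inside the margin.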